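Which bonds have to be made and broken in `FC(F)(F)[C:8]#[N+:2][S-:6].COC[C:4]#[N:3]>>COC[c:4]1[s:6][n:2][c:8](C(F)(F)F)[n:3]1`, and what does the step come to between its two sides?

As drawn, from left to right, this step is a 1,3-dipolar cycloaddition of a nitrile sulfide to a cyano group.

C8-N3 and S6-C4 are the two bonds that have to be made, and no bond is drawn as breaking. C8-N2 and N3-C4 are triple bonds on the reactant side. On the product side they are ring bonds, and drawn with localised bonds each of them is a double bond. The first reactant, `FC(F)(F)[C:8]#[N+:2][S-:6]`, is a nitrile sulfide: a three-atom chain with C8 at one end and S6 at the other, a formal positive charge on the central N2 and a formal negative charge on S6. C8 bears the trifluoromethyl group. The second reactant, `COC[C:4]#[N:3]`, is a nitrile: C4 and N3 are the two atoms of its cyano group, C4 bears a methoxymethyl group, and N3 is the terminal atom. Each end of the chain bonds to one atom of the cyano group, C8 to N3 and S6 to C4. The product, `COC[c:4]1[n:3][c:8](C(F)(F)F)[n:2][s:6]1`, is one neutral molecule with a five-membered ring of one sulfur, two nitrogen and two carbon atoms. Its ring atoms run S6, N2, C8, N3, C4, and the formal charges of the first reactant are gone.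

Both reaction energies are differences between the separate, relaxed molecules of the two sides, product side less reactant side; the class is one in which two molecules become one; geometries, harmonic frequencies and energies are all computed at B3LYP-D3(BJ)/def2-SVP in the gas phase; each species counts as an ideal gas at 1 atm, 298.15 K. In electronic energy the reaction energy is -61.5 kcal/mol, in free energy -44.7 kcal/mol: this step's correction comes to +16.8 kcal/mol. The entropy term alone comes to +14.5 kcal/mol: the product is one molecule where two moved and turned freely, and that motion is now vibration; the remaining +2.3 kcal/mol of the correction comes from zero-point energy and thermal enthalpy. Leaving the class aside and counting all 22,021 computed steps in which two molecules become one, none larger than 28 non-hydrogen atoms, +18.1 kcal/mol is the median correction, and from +16.1 kcal/mol to +19.7 kcal/mol lie four in five; for a step whose class is not counted, that gives: electronic reaction energy plus 18.1 kcal/mol, margin 2.0 kcal/mol. The margin is too narrow for some kinds of joining, though, whose correction is only about 15 kcal/mol. For the 61 steps counted in this class alone the correction has a median of +17.4 kcal/mol and spans +16.4 kcal/mol to +18.3 kcal/mol in four cases of five; this step lies inside that range. The class's rule gives a further step's reaction energy in free energy as its electronic reaction energy plus 17.4 kcal/mol, give or take 1.0 kcal/mol, that range's farthest reach from its median; a margin here is on the correction alone, not on the reaction energy's own accuracy. For this step the coarser estimate is -43.4 kcal/mol, the computed value -44.7 kcal/mol: 1.3 kcal/mol away, inside the coarser rule's margin of 2.0 kcal/mol. The class's rule, worked likewise: -61.5 kcal/mol plus 17.4 kcal/mol gives -44.1 kcal/mol, 0.6 kcal/mol from the computed -44.7 kcal/mol, inside the class's margin of 1.0 kcal/mol; the nearer estimate is the class's.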